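The first partner, `C[C:6]#[N+:8][O-:2]`, is a linear chain of three reacting atoms: the carbon C6 bears a methyl group and is drawn with a triple bond to the positively charged nitrogen N8, which in turn carries the negatively charged oxygen O2. The second partner, `CC/[CH:5]=[CH:4]/C=O`, holds the alkene C4-C5. An aldehyde group sits on C4 and an ethyl group on C5, and the two lie on opposite sides of the double bond. In the product `CC[C@H:5]1[O:2][N:8]=[C:6](C)[C@@H:4]1C=O` a ring of five members has closed. The carbon end of the chain has joined the alkene carbon that bears the aldehyde group, and the oxygen end has joined the alkene carbon that bears the ethyl group.

Two bonds form: C6-C4 is a new bond between carbons, and O2-C5 is a new bond between oxygen and carbon. As drawn, C6-N8 drops to a double bond and C4-C5 drops to a single bond. The formal charges on N8 and O2 are gone in the product. The reacting atoms C6, N8, O2, C5 and C4 form a ring of five atoms at the transition state, and there the carbonyl group of the aldehyde is s-trans to the reacting C4-C5 double bond.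

Several questions are open. Does the path run through one stage or through several? Where on the path does the transition state lie? How far have the two new bonds come there, and how high is the energy? What is left to be done near the product end?

Two conventions come before any number. For the bonds, bond orders are Wiberg bond orders in the IAO basis and charges are IAO charges. For the energies, the level is B3LYP-D3(BJ)/def2-SVP in the gas phase and the energies are given in electronic energy, unless something else is named; a barrier is counted from the complex of the two partners.

On the shape of the path, the path has a single stage. The place to look at next is the top of the energy profile, and there the two contacts that close the ring: at 39% of the stretch of the path in which the bonds change the electronic energy at B3LYP-D3(BJ)/def2-SVP in the gas phase is 14.8 kcal/mol above the complex of the two partners, with C6-C4 at 2.22 Å (bond order 0.27), O2-C5 at 2.19 Å (0.28). This point is the saddle point itself, as the transition state lies at 39% of the stretch of the path in which the bonds change. In terms of bond change, judged by how far the bond changes have come, the transition state is early. As to which of the two contacts has come further, O2-C5 and C6-C4 are about equally far along at the transition state.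

The height of the climb is then the question. The geometry's own level gives a barrier in electronic energy above the complex of the two partners at B3LYP-D3(BJ)/def2-SVP in the gas phase that comes to 14.8 kcal/mol. A single-point energy on the same geometries yields a barrier in electronic energy above the complex of the two partners at ωB97M-V/def2-TZVP//B3LYP-D3(BJ)/def2-SVP in the gas phase that comes to 16.4 kcal/mol.

Beyond the saddle point the same two distances remain the thing to watch, along with the energy relative to the complex. The midpoints of the two bond changes are located as follows: C6-C4 is half changed at 54% of the stretch of the path in which the bonds change, and O2-C5 is half changed at 55% of that stretch. What remains is the product end of the stretch, where the ring atoms stand close to their final places: at 96% of the stretch of the path in which the bonds change the electronic energy at B3LYP-D3(BJ)/def2-SVP in the gas phase is 21.0 kcal/mol below the complex of the two partners, with C6-C4 at 1.60 Å (bond order 0.91), O2-C5 at 1.63 Å (0.82).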